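Start with `[CH2:3]=[NH+:2][CH2-:6]`. Its N2 carries a hydrogen and a formal positive charge, and it stands between two methylene carbons: C3, joined to N2 by a double bond, and C6, which bears a formal negative charge. Now `CC(=O)O[CH:1]=[CH2:4]`. Here C1 carries the acetoxy group through an oxygen and is double-bonded to C4, a methylene end.

The step as drawn is `[CH2:3]=[NH+:2][CH2-:6].CC(=O)O[CH:1]=[CH2:4]>>CC(=O)O[C@H:1]1[CH2:6][NH:2][CH2:3][CH2:4]1`. As drawn, from left to right, this step is a 1,3-dipolar cycloaddition of an azomethine ylide to an alkene. Two bonds form, C3-C4 and C6-C1. C3 meets C4 and C6 meets C1, so the carbon with the acetoxy group ends up bonded to C6. C3-N2 drops to a single bond, and C4-C1 drops to a single bond. A ring of five atoms closes, running through C1, C6, N2, C3 and C4, with the acetoxy group on C1 and a hydrogen on N2. The formal charges on N2 and C6 are gone from the drawn product. The transition state of this path is exo.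

The setting, unless another is named: electronic energy, B3LYP-D3(BJ)/def2-SVP, the gas phase; a barrier is measured from the complex of the two partners. Bond orders are Wiberg bond orders in the IAO basis.

How high is the barrier to joining C3 to C4 and C6 to C1? The calculation gives a 2.3 kcal/mol barrier at B3LYP-D3(BJ)/def2-SVP in the gas phase, in electronic energy, above the complex of the two partners. A second calculation arrives at a 3.3 kcal/mol barrier at ωB97M-V/def2-TZVP//B3LYP-D3(BJ)/def2-SVP in the gas phase, in electronic energy, above the complex of the two partners.

Where on the path does the transition state lie? 29% of the stretch of the path in which the bonds change lies before the transition state. At that place, look at the gaps C3-C4 and C6-C1: once 29% of the stretch of the path in which the bonds change lies behind, the electronic energy at B3LYP-D3(BJ)/def2-SVP in the gas phase has come to 2.3 kcal/mol above the complex of the two partners; C3-C4 measures 2.47 Å (bond order 0.26), C6-C1 measures 2.48 Å (0.24).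

How far have C3-C4 and C6-C1 come at the transition state? At the transition state the two forming bonds stand, on average, at 22% of their change in bond order; under 40% counts as early and over 60% as late, so it is early; the per cent of the stretch measures something else, the place on the way.

Does one of these two bonds, C3-C4 or C6-C1, stand ahead of the other there? At the transition state, C3-C4 and C6-C1 are about equally far along.

And along the whole path, do C3-C4 and C6-C1 change together or one after the other? Along the path C3-C4 and C6-C1 change together. Bond by bond, C3-C4 has made half of its change by 49% of the stretch of the path in which the bonds change, and C6-C1 has made half of its change by 52% of that stretch. Along the path the bonds change in one stage.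

Subsequently the atoms to watch are still C3, C4, C6 and C1: once 73% of the stretch of the path in which the bonds change lies behind, the electronic energy at B3LYP-D3(BJ)/def2-SVP in the gas phase has come to 22.3 kcal/mol below the complex of the two partners; C3-C4 measures 1.96 Å (bond order 0.80), C6-C1 measures 1.99 Å (0.75).

The path goes on beyond the point at 73% of that stretch: the energy there is still 39.7 kcal/mol above the minimum at the product end of the path. The whole step has a -62.0 kcal/mol reaction energy at B3LYP-D3(BJ)/def2-SVP in the gas phase, in electronic energy, between the minima at the two ends of the path. For steps of this kind the more reliable ωB97M-V/def2-TZVP puts the reaction energy about 9 kcal/mol lower than B3LYP-D3(BJ)/def2-SVP does, which would make it about -71 kcal/mol for this step.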